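Student: What does the barrier of this step read in two calculations on the same geometries, and what do I allow for on a next step of its class?

Tutor: Let us begin with the drawing and the groups that sit at the reacting atoms: `O=C[c:8]1nc[cH:3][n:6][n:5]1.CC(C)(c1ncco1)[C:2]#[CH:7]>>CC(C)(c1ncco1)[c:2]1[c:8](C=O)nc[cH:3][cH:7]1.[N:6]#[N:5]`. The step drawn here, read from left to right, is a Diels-Alder reaction of a triazine or pyridazine with an alkyne in which dinitrogen leaves in the same kinetic step. From the saddle point the path followed at this level leads down to the aromatic ring and dinitrogen and passes the bicyclic adduct's geometry without stopping at a minimum. The first reactant, `O=C[c:8]1nc[cH:3][n:6][n:5]1`, is a triazine, a six-membered ring with three nitrogen atoms, in which N5 and N6 are neighbours. C8 stands between N5 and the third ring nitrogen and bears a formyl group. C3 is bonded to N6 and carries a hydrogen. The second reactant, `[CH:7]#[C:2]C(C)(C)c1ncco1`, is a terminal alkyne. C7 carries a hydrogen, and C2 bears a carbon with two methyl groups and an oxazole ring, attached through the ring carbon between the oxazole's nitrogen and oxygen. The alkyne's two ends meet opposite positions of the triazine, C2 at C8 and C7 at C3. Two bonds form, C8-C2 and C3-C7. Two bonds break, C8-N5 and N6-C3. N5 and N6 leave as dinitrogen, `N#N`, joined by a triple bond. The other product, `CC(C)(c1ncco1)[c:2]1[cH:7][cH:3]cn[c:8]1C=O`, holds a new pyridine ring, in which C2-C7, the triple bond of the alkyne, is a ring bond, and the carbon carrying the oxazole stands on C2, beside the formyl group on C8.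

The geometries come from B3LYP-D3(BJ)/def2-SVP; the barriers, electronic energies in the gas phase, count from the separated molecules. This step's barrier reads 18.1 kcal/mol at B3LYP-D3(BJ)/def2-SVP and 22.6 kcal/mol at B3LYP-D3(BJ)/def2-TZVP, a move by +4.5 kcal/mol. The 296 steps of its class computed alike show +3.5 kcal/mol in the median for that change, eight of ten between +2.7 kcal/mol and +5.0 kcal/mol: this step lies inside that span. For a next step computed alike expect the barrier at B3LYP-D3(BJ)/def2-TZVP within 1.5 kcal/mol of its barrier at B3LYP-D3(BJ)/def2-SVP plus the class's median: no fewer than eight of ten counted steps lay within the allowance. If nothing is added, this step's barrier at B3LYP-D3(BJ)/def2-SVP is 4.5 kcal/mol off the one at B3LYP-D3(BJ)/def2-TZVP; after the median is added the sum, 21.6 kcal/mol, stands 1.0 kcal/mol away, within the allowance. None of the 296 steps counted is this step.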